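Which bonds change, and between which atoms, in the step `COC(OC)[C@@H:1]1[CH:5]=[CH:3][O:8]1>>COC(OC)/[CH:1]=[CH:5]\[CH:3]=[O:8]`? A dimethoxymethyl group sits on C1, which also carries one hydrogen and is a stereocentre in the reactant. As drawn, from left to right, this step is a four-electron ring opening of a 2H-oxete. The reactant is a four-membered ring of one oxygen and three carbons: C1 is bonded to C5 and O8, C5 is joined to C3 by a double bond, and C3 is bonded to O8. C3 and C5 each carry one hydrogen. O8-C1 breaks. C1-C5 rises to a double bond, C3-C5 drops to a single bond, and O8-C3 rises to a double bond. The product is an open chain, an aldehyde with C3 as its carbonyl carbon, and its C1-C5 double bond is drawn cis, with the dimethoxymethyl group and C3 on the same side. Every barrier here is an electronic energy at B3LYP-D3(BJ)/def2-SVP; every barrier is taken from the reactant at its lowest located minimum; every structure stays as optimised in the gas phase; a solvent model changes the energy alone. The barrier of this step is 29.7 kcal/mol in the gas phase, 28.9 kcal/mol in a conductor-like polarizable continuum model of toluene, and the shift is -0.8 kcal/mol. Among the steps counted for the class, 318 in all, the median shift of the barrier is -0.9 kcal/mol; eight of ten lie between -1.3 kcal/mol and -0.4 kcal/mol; this step, itself counted, lies within that span. With a further step of the class in view, to get the barrier in the conductor-like model of toluene, take 0.9 kcal/mol off the one in the gas phase; the margin that goes with the estimate is 0.5 kcal/mol, the span's greatest distance from the median; the margin is as wide as the shift scatters in the class and says nothing of a model's accuracy; at 0.5 kcal/mol the margin is over half of the median's 0.9 kcal/mol: the rule says which way the barrier shifts rather than how far. Taking this step as the case, 29.7 kcal/mol less 0.9 kcal/mol is 28.8 kcal/mol, while the conductor-like model of toluene gives 28.9 kcal/mol, a distance of 0.1 kcal/mol, inside the margin; had nothing been taken off, 0.8 kcal/mol would lie between the two.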